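`N[C:5]1=[CH:2][C:8](=O)[CH2:3]1`

The bonds that have to be made and broken lie among C2, C3, C5 and C8 in the reaction `N[C:5]1=[CH:2][C:8](=O)[CH2:3]1>>N[C:5]([CH:2]=[C:8]=O)=[CH2:3]`. The steps classed with this one are steps that start from one molecule, taken from a public data set and computed anew; they share one pattern of bonds with it: a carbon-carbon bond breaks, two carbon-carbon single bonds become double bonds and a carbon-carbon double bond becomes a single bond. In the steps of one class the same bonds change and the same ones share an atom; the members have at most 10 non-hydrogen atoms. The reactant `N[C:5]1=[CH:2][C:8](=O)[CH2:3]1` is a four-membered carbocycle whose ring runs from C5 through C2 and C8 to C3 and closes back on C5. C5 carries an amino group and is joined by the ring double bond to C2, which bears one hydrogen. C8 is a carbonyl carbon, double-bonded to its oxygen. C3 is a methylene carbon, bonded to C8 and C5 and carrying two hydrogens. The bond that breaks is C3-C8, the ring bond between the methylene carbon and the carbonyl carbon, and its loss opens the ring. C3-C5 rises to a double bond, C5-C2 drops to a single bond, and C8-C2 rises to a double bond. At the saddle point the reacting atoms form a ring of four atoms. The product `[CH2:3]=[C:5](N)[CH:2]=[C:8]=O` is an open-chain ketene: C8 bears two double bonds, one to C2 and one to oxygen, and C3 is a terminal methylene end double-bonded to the amino-bearing C5. B3LYP-D3(BJ)/def2-SVP, gas phase, for energies, geometries and harmonic frequencies alike; in this class one molecule passes through the saddle point, and both barriers count from the minimum at the reactant end of the path. Vibrations keep half a quantum each even at absolute zero: the zero-point energy; its change on the way to the saddle point goes into the barrier. -1.6 kcal/mol: that is the correction of this step, whose barrier is 23.1 kcal/mol in electronic energy and 21.5 kcal/mol with zero-point energy. Counted over 35 of the class's steps, the correction has a median of -1.6 kcal/mol; the middle four fifths reach from -2.1 kcal/mol to -1.2 kcal/mol; the step told here lies inside that range. With 1.6 kcal/mol taken off, the electronic barrier met the barrier with zero-point energy within 0.5 kcal/mol in at least four of five counted steps; the same serves for a further step of the class. For this step the median correction gives 21.5 kcal/mol, the computed barrier 21.5 kcal/mol: a gap of 0.0 kcal/mol, inside the margin.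

How often such an estimate holds was counted on some computed cases of the class; for further cases it may hold less often.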